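The two reactants are `OC(O)[OH:7]` and `C=[CH:5][CH:2]=O`. In the first, one carbon bears three hydroxyl groups; O7 is the oxygen of one of them and H7 is the hydrogen on it. In the second, the aldehyde carbon C2 is joined directly to the vinyl carbon C5, which is doubly bonded to a terminal methylene group. With the labels in place the reaction is `OC(O)[OH:7].C=[CH:5][CH:2]=O>>O=[CH:2][O:7]C(O)O.C=[CH2:5]`.

Which bonds must change? O7-C2 forms and H7-C5 forms. O7-H7 breaks and C2-C5 breaks. The products are the formate ester `O=[CH:2][O:7]C(O)O` and ethene, `C=[CH2:5]`. The reacting atoms O7, H7, C5 and C2 make up a ring of four atoms at the transition state.

What would one expect from the structures alone? The forecaster reasoned that a four-membered exchange of this kind should be costly, since a bond between two trigonal carbons would have to be given up with no catalyst to help. It reasoned that the carbonyl carbon should draw the hydroxyl oxygen in, so that O7-C2 would change before H7-C5. The forecaster pictured the hydrogen swinging across to C5 only afterwards, and it therefore expected a path in two stages. It also thought that the addition would be partly done and the fragmentation not yet complete at the top, so that the transition state should be central.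

Some conventions are needed for what comes next. On the energies, barriers are counted from the complex of the two partners; unless something else is named they are given in electronic energy, in the gas phase, at B3LYP-D3(BJ)/def2-SVP. On the bonds, bond orders are Wiberg bond orders in the IAO basis.

Where does the top of the path lie, and how do the four bonds of the ring stand there? In the calculation, 54% into the stretch of the path in which the bonds change, the electronic energy at B3LYP-D3(BJ)/def2-SVP in the gas phase stands at 67.2 kcal/mol above the complex of the two partners; H7-C5 is 1.30 Å long (bond order 0.43), O7-C2 is 1.61 Å long (0.66), O7-H7 is 1.33 Å long (0.32), C2-C5 is 1.79 Å long (0.59). This is the saddle point itself: the transition state lies at 54% of the stretch of the path in which the bonds change.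

How high is the climb? The path's own top corresponds to a barrier of 67.2 kcal/mol in electronic energy above the complex of the two partners at B3LYP-D3(BJ)/def2-SVP in the gas phase. A single-point energy on the same geometry yields a barrier of 70.6 kcal/mol in electronic energy above the complex of the two partners at ωB97M-V/def2-TZVP//B3LYP-D3(BJ)/def2-SVP in the gas phase. Set against this height, the blind forecast of 55.0 kcal/mol for the barrier in electronic energy above the complex of the two partners at B3LYP-D3(BJ)/def2-SVP in the gas phase lies 12.2 kcal/mol under the calculated value.

How is the position of the saddle point to be judged? The blind forecast that the transition state would be central holds: judged by how far the bond changes have come, the transition state is central.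

Do the bonds change one after the other? For the two forming bonds, O7-C2 reaches half of its change at 49% of the stretch of the path in which the bonds change, and H7-C5 reaches half of its change at 55% of that stretch. For the two breaking bonds, O7-H7 reaches half of its change at 51% of that stretch, and C2-C5 reaches half of its change at 56% of that stretch. As to the sequence, the blind forecast that O7-C2 would change before H7-C5 along the path has the numbers leaning in its favour: they put O7-C2 ahead, though not by enough on every measure for a firm call. One comparison at the saddle point is settled: at the transition state, O7-H7 is further along than C2-C5.

Does the path show separate phases? On its shape, the blind forecast that the path would run in two stages does not hold: the path has a single stage.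

What remains is the product end, where the thing to look at is the ester linkage at C2, the new hydrogen on C5, and the distance between the two carbon atoms that were once bonded. Near the end of the stretch, 99% into the stretch of the path in which the bonds change, the electronic energy at B3LYP-D3(BJ)/def2-SVP in the gas phase stands at 19.7 kcal/mol above the complex of the two partners; H7-C5 is 1.08 Å long (bond order 0.90), O7-C2 is 1.36 Å long (1.08), O7-H7 is 1.88 Å long (0.02), C2-C5 is 2.29 Å long (0.08).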